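`CC(C)O[C:7](=[CH2:1])[CH-:6][N+:5](C)=[CH2:3]`

Start with the two carbons that have to meet. C1 is a methylene end, double-bonded to C7, and C7 carries the isopropoxy group through its oxygen. C3 is also a methylene end, double-bonded to N5, and N5 carries a methyl group and the positive charge. Between N5 and C7 sits C6, a carbon with one hydrogen and the negative charge. Neither methylene end bears a substituent; the isopropoxy group stands on the neighbour of C1.

The step as drawn is `CC(C)O[C:7](=[CH2:1])[CH-:6][N+:5](C)=[CH2:3]>>CC(C)O[C:7]1=[CH:6][N:5](C)[CH2:3][CH2:1]1`. The step drawn here, read from left to right, is a 1,5-electrocyclisation of a C-vinyl azomethine ylide.

From the drawing alone, C3-C1 forms, and it is the one new bond. C6-C7 rises to a double bond, N5-C3 drops to a single bond, and C7-C1 drops to a single bond. The product has a five-membered ring made of C1, C3, N5, C6 and C7, and it carries no formal charges.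

Anyone who takes a barrier from a paper takes it at some level, so I want to know what that choice does here. The saddle point and the minima on both sides were optimised at B3LYP-D3(BJ)/def2-SVP, and every other level below is a single point on those structures. How far does the barrier differ with the same functional on another basis set? How far does it differ with another functional and another basis set? And what does the reaction energy come to at each level?

The setting, unless another is named: electronic energy, B3LYP-D3(BJ)/def2-SVP, the gas phase, with a barrier measured from the reactant at its lowest located minimum.

Take the same functional on another basis set.
Going from B3LYP-D3(BJ)/def2-SVP to B3LYP-D3(BJ)/6-31G(d)//B3LYP-D3(BJ)/def2-SVP, in electronic energy in the gas phase, lowers the barrier, counted from the reactant at its lowest located minimum, by 1.3 kcal/mol.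

Now for another functional with another basis set.
Going from B3LYP-D3(BJ)/def2-SVP to M06-2X/def2-TZVP//B3LYP-D3(BJ)/def2-SVP, in electronic energy in the gas phase, moves the barrier, counted from the reactant at its lowest located minimum, by 0.1 kcal/mol: the two values count as about the same.

One more functional remains, on that same basis set.
Going from B3LYP-D3(BJ)/def2-SVP to PBE0-D3(BJ)/def2-TZVP//B3LYP-D3(BJ)/def2-SVP, in electronic energy in the gas phase, lowers the barrier, counted from the reactant at its lowest located minimum, by 1.1 kcal/mol.

Now the barriers themselves, in the same order, starting from the level of the structures. The ring closure faces a barrier that comes to 11.3 kcal/mol above the reactant at its lowest located minimum, in electronic energy at B3LYP-D3(BJ)/def2-SVP in the gas phase. Next comes a barrier that comes to 10.0 kcal/mol above the reactant at its lowest located minimum, in electronic energy at B3LYP-D3(BJ)/6-31G(d)//B3LYP-D3(BJ)/def2-SVP in the gas phase. The third value is a barrier that comes to 11.2 kcal/mol above the reactant at its lowest located minimum, in electronic energy at M06-2X/def2-TZVP//B3LYP-D3(BJ)/def2-SVP in the gas phase. The fourth is a barrier that comes to 10.2 kcal/mol above the reactant at its lowest located minimum, in electronic energy at PBE0-D3(BJ)/def2-TZVP//B3LYP-D3(BJ)/def2-SVP in the gas phase.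

That leaves the far end of the step, the closed ring set against the open chain.

The calculation gives a reaction energy that comes to -35.1 kcal/mol between the reactant and the product, each at its lowest located minimum, in electronic energy at B3LYP-D3(BJ)/def2-SVP in the gas phase. Next comes a reaction energy that comes to -37.9 kcal/mol between the reactant and the product, each at its lowest located minimum, in electronic energy at B3LYP-D3(BJ)/6-31G(d)//B3LYP-D3(BJ)/def2-SVP in the gas phase. The third value is a reaction energy that comes to -39.1 kcal/mol between the reactant and the product, each at its lowest located minimum, in electronic energy at M06-2X/def2-TZVP//B3LYP-D3(BJ)/def2-SVP in the gas phase. The ring closure ends with a reaction energy that comes to -39.6 kcal/mol between the reactant and the product, each at its lowest located minimum, in electronic energy at PBE0-D3(BJ)/def2-TZVP//B3LYP-D3(BJ)/def2-SVP in the gas phase.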